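`C/[CH:6]=[CH:2]/[CH:9]=[CH2:7].N#C[C:4]#[C:5]C#N>>C[C@H:6]1[CH:2]=[CH:9][CH2:7][C:4](C#N)=[C:5]1C#N`

`F/[CH:6]=[CH:2]/[CH:9]=[CH2:7].N#C[C:4]#[C:5]C#N>>N#C[C:4]1=[C:5](C#N)[C@@H:6](F)[CH:2]=[CH:9][CH2:7]1`

The two reactions drawn here belong to one class: read from left to right, each is a Diels-Alder reaction with an alkyne as the dienophile.

The single change sits on C6: the methyl member carries a methyl group there, and the fluoro member carries a fluorine atom. C6 is a reacting atom, one end of the diene, and it gains a new bond in the reaction. In both members the diene is a chain of four carbons, C6, C2, C9 and C7, with double bonds C2-C6 and C7-C9, and C7 is a plain methylene end. The partner in both is dicyanoacetylene, whose alkyne carbons C4 and C5 each bear a cyano group. Two bonds form, C7-C4 and C6-C5, and no bond breaks. In the same step, C2-C6 drops to a single bond, C7-C9 drops to a single bond, C9-C2 rises to a double bond, and the triple bond C4-C5 drops to a double bond. The products are six-membered rings of these six carbons. C4 and C5 keep their cyano groups, C7 is now a ring methylene, and C6 is a stereocentre with one hydrogen, holding the methyl group in one product and the fluorine atom in the other.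

For either member a barrier is the height above the separated molecules; both kinds of energy are computed on one set of geometries, optimised at B3LYP-D3(BJ)/def2-SVP, with the harmonic frequencies from there; which barrier is the lower is said only for gaps over 1.0 kcal/mol; the level and the medium stay the same throughout: B3LYP-D3(BJ)/def2-SVP, in the gas phase; zero-point-corrected means that the zero-point energy of the harmonic vibrations is added to the electronic energy.

In electronic energy one finds a barrier of 8.7 kcal/mol for the methyl member and of 11.3 kcal/mol for the fluoro member: the methyl member has the lower barrier, by 2.6 kcal/mol.

For the methyl member the barrier in the zero-point-corrected energy is 10.0 kcal/mol, for the fluoro member it is 12.4 kcal/mol: the two lie 2.4 kcal/mol apart, and the methyl member has the lower barrier.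

The change from electronic energy to the zero-point-corrected energy moves the methyl member's barrier by +1.3 kcal/mol and the fluoro member's by +1.1 kcal/mol; the gap between the two, counted as the fluoro member's barrier less the methyl member's, changes from +2.6 kcal/mol to +2.4 kcal/mol, by 0.2 kcal/mol.

With 67 pairs of 89 reactions of this class counted, a single barrier moves by a median of 1.1 kcal/mol, the gap of a pair by a median of 0.1 kcal/mol, signs left aside; eight of ten gaps stay within 0.3 kcal/mol; among the 44 pairs with a called gap in electronic energy the order is the same in the zero-point-corrected energy for 44, the other way round for none and too close to call for none; the count takes in this pair too.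

With a further pair of the class in view, the gap in the zero-point-corrected energy is estimated as the gap in electronic energy, plus or minus 0.3 kcal/mol in eight cases of ten; the barriers themselves move at least twice as far: 1.1 kcal/mol in the median against 0.1 kcal/mol; the 0.3 kcal/mol comes from the spread of the gaps' moves and says nothing of the error of the harmonic treatment.

Worked on this pair: a move of 0.2 kcal/mol, within the allowance of 0.3 kcal/mol; and the order stands: the lower barrier is the methyl member's in electronic energy and in the zero-point-corrected energy.

How often such an estimate holds was counted on some computed cases of the class; for further cases it may hold less often.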